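I start with what is drawn. The reaction is `COC(=O)[C:7]([C:6](C)=[CH2:8])=[CH2:1].c1coc([CH:5]=[O:2])n1>>COC(=O)[C:7]1=[C:6](C)[CH2:8][C@H:5](c2ncco2)[O:2][CH2:1]1`. The aldehyde `[O:2]=[CH:5]c1ncco1` offers C5 and O2, its carbon and its oxygen, with an oxazole ring on C5. The diene `[CH2:8]=[C:6](C)[C:7](=[CH2:1])C(=O)OC` offers C1 and C8, its two methylene ends. Between them sit C7 and C6. C6 bears a methyl group. C7 bears the methoxycarbonyl group. The other member swaps that group for a methoxy group, in the diene `C=C(C)C(=C)OC`. Nothing else differs.

Now the bonds. C8-C5 forms and C1-O2 forms, so a ring of six atoms closes. C5-O2, C1-C7 and C6-C8 each drop to a single bond. C6-C7 rises to a double bond. The varied group stands on C7. C7 takes on no new partner. It stands next to C1, one end of the C1-O2 bond.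

What would one expect from this? The forecaster reasoned that the aldehyde would be the electron-poor partner. It reasoned that the diene should donate electrons into the carbonyl. The methoxy group was thought to push electron density toward the diene ends. The forecaster argued that the ester group would pull density out of the diene. The forecaster concluded that the methoxy member would have the lower barrier. It guessed a size for the gap as well.

What follows is electronic energy at ωB97M-V/def2-TZVP on geometries from B3LYP-D3(BJ)/def2-SVP in the gas phase, with each barrier counted from the separated molecules, wherever nothing else is named. The blind forecast that the methoxy member would have the lower barrier does not hold: the barrier in electronic energy above the separated molecules at ωB97M-V/def2-TZVP//B3LYP-D3(BJ)/def2-SVP in the gas phase for the methoxy member, 24.2 kcal/mol, is higher than that for the methoxycarbonyl member, 16.4 kcal/mol. As for the margin, the blind forecast of 5.0 kcal/mol for the gap by which the methoxy member would lie below the other, both barriers taken in electronic energy above the separated molecules at ωB97M-V/def2-TZVP//B3LYP-D3(BJ)/def2-SVP in the gas phase, came out 12.8 kcal/mol too large. Side by side, the barrier in electronic energy above the separated molecules at ωB97M-V/def2-TZVP//B3LYP-D3(BJ)/def2-SVP in the gas phase of the methoxycarbonyl member lies 7.8 kcal/mol below that of the methoxy member.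

Now the transition states. Both are endo, with the reacting atoms in a ring of six. The varied group stands next to C1. The bond to ask about next is C1-O2. C1-O2 at the transition state of the methoxy member, 2.03 Å, is longer than that bond at the transition state of the methoxycarbonyl member, 1.95 Å. The bond orders are of Wiberg's kind, in the IAO basis, at B3LYP-D3(BJ)/def2-SVP. In bond order, the share of its change in bond order that C1-O2 has made at the transition state of the methoxy member, 38%, and that at the transition state of the methoxycarbonyl member, 42%, are about the same.

Then C8-C5, at the other methylene end. C8-C5 at the transition state of the methoxycarbonyl member, 2.13 Å, is longer than that bond at the transition state of the methoxy member, 1.99 Å. Measured the same way, the share of its change in bond order that C8-C5 has made at the transition state of the methoxycarbonyl member, 40%, is smaller than that at the transition state of the methoxy member, 50%.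

I hold the two new bonds of the ester member against each other. At the transition state of the methoxycarbonyl member, C1-O2 and C8-C5 are about equally far along. I step back to the whole path. The transition state is central in both members.

Where does the step end? The reaction energy in electronic energy between the separate, relaxed molecules of the two sides at ωB97M-V/def2-TZVP//B3LYP-D3(BJ)/def2-SVP in the gas phase for the methoxy member, -24.3 kcal/mol, is higher than that for the methoxycarbonyl member, -33.2 kcal/mol.

Does the C1-O2 distance at the transition state go with the barrier here?

In this pair the lower barrier in electronic energy above the separated molecules at ωB97M-V/def2-TZVP//B3LYP-D3(BJ)/def2-SVP in the gas phase goes with the shorter C1-O2 distance at the transition state.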